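On seeing `C([C@H](/[CH:1]=[N:10]\c1ccc(cc1)F)NC(OC(C)(C)C)=O)CCCCC.[C:9]([C@@H]1CCC[N:3]1/[CH:11]=[CH:5]\C)(=O)[OH:8]>>CC(OC(N[C@@H]([C@H:1]([C@H:5](/[CH:11]=[N+:3]1\CCC[C@H]1[C:9](=O)[O-:8])C)[NH:10]c1ccc(cc1)F)CCCCCC)=O)(C)C` the forecaster thought of an acid activating an imine.

What happens here is an addition of a proline enamine to an imine.

The drawn structures fix which bonds change. In the reactants H8 sits on O8 of the carboxylic acid, and the ring around N3 has five atoms. A new bond joins C1 to C5, a new bond joins N10 to H8, and H8-O8 breaks. C1-N10 and C11-C5 drop to single bonds, and N3-C11 turns into a double bond. In the product N3 bears a formal positive charge and O8 a formal negative one.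

How easy should the addition be? The forecaster assumed that the acid proton would lie against N10 in the reactants, with the imine polarised. It reasoned that the barrier should mainly reflect the cost of pyramidalising C1 and C5 and of separating charge in the gas phase. The forecaster thought the enamine strongly electron-rich. It judged that an acid-assisted addition should be easy once the partners were in contact.

Where should the proton stand at the saddle point? The forecaster argued that a transition state in the gas phase could support charge separation only if the proton moved along with the forming carbon-carbon bond. It expected N10 to become strongly basic as C5 added to C1. It reasoned that N10 should therefore pull H8 early. The forecaster concluded that H8 should lie past the midpoint, with H8-O8 stretched and N10-H8 short.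

Now the calculation. The neural network potential OrbMol v2 produced both geometries and energies. The measure is gas-phase electronic energy, from the two partners' complex.

How high does the barrier lie? The climb comes out as a barrier of 20.7 kcal/mol. The blind forecast of 9.5 kcal/mol for the barrier came out 11.2 kcal/mol too low. For the step as a whole the calculation gives a reaction energy of 0.5 kcal/mol between the two end minima. The start is one located arrangement of the partners, in one conformer, which need not be the lowest.

How far have the bonds between heavy atoms changed at the transition state? Wiberg bond orders are those of GFN2-xTB. The new carbon-carbon contact shows a bond order of 0.25 for C1-C5 at the saddle point and C1-C5 at 2.36 Å in the transition state. The finished bond has a C1-C5 distance of 1.58 Å at the end of the path. On the enamine side stand a bond order of 1.46 for C11-C5 in the transition state and a bond order of 1.37 for N3-C11. The imine and the acid group show a bond order of 1.46 for C1-N10 and a bond order of 1.38 for O8-C9.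

And the proton? The acid group offers H8-O8 at 0.98 Å at the path's reactant end. Next comes a bond order of 0.17 for H8-O8 at the transition state, with H8-O8 measuring 1.48 Å at the saddle point. The guess of 1.30 Å for H8-O8 ended up 0.18 Å too short.

What of the nitrogen side? The finished bond has an N10-H8 distance of 1.02 Å at the path's product end. The saddle point shows a bond order of 0.71 for N10-H8 at the saddle point and N10-H8 at 1.08 Å at the saddle. The forecast of 1.20 Å for N10-H8 lay 0.12 Å too long. The potential was fitted to ωB97M-V/def2-TZVPD. The energy of the saddle point was lowered by three tenths of a kcal/mol, to agree with DFT on similar steps. Electronic energies hold no zero-point energy, and a hydrogen moves in this step.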